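`O=[c:2]1[o:1][n:9][c:3](-[c:4]2c(F)c(F)c(F)c(F)c2F)[o:5]1`

C4-N9 is the one new bond in this step. C4-C3, N9-O1 and C2-O5 all have to break. C3-O5 rises to a double bond, and O1-C2 rises to a double bond as well.

The starting material, `O=[c:2]1[o:1][n:9][c:3](-[c:4]2c(F)c(F)c(F)c(F)c2F)[o:5]1`, is a five-membered ring of C2, O1, N9, C3 and O5, with a carbonyl on C2 and a pentafluorophenyl ring on C3. That aryl group has to shift from C3 to N9. Carbon dioxide `O=[C:2]=[O:1]` leaves with C2 and O1 in it, and the aryl isocyanate `[O:5]=[C:3]=[N:9][c:4]1c(F)c(F)c(F)c(F)c1F` remains with N9, C3 and O5 in its chain. As someone who makes rings like this, I want the height of that barrier. How high is it, and how far does the number differ from one level to the next?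

The saddle point and the minima on both sides were optimised at B3LYP-D3(BJ)/def2-SVP. Every other level here is a single point on those same geometries. One convention for all that comes next: what follows is electronic energy at B3LYP-D3(BJ)/def2-SVP in the gas phase wherever nothing else is named, with each barrier counted from the reactant at its lowest located minimum.

Start with what each new level does to the barrier. The two levels that share a name with the geometry's own come first. Going from B3LYP-D3(BJ)/def2-SVP to B3LYP/6-31G(d)//B3LYP-D3(BJ)/def2-SVP, in electronic energy in the gas phase, moves the barrier, counted from the reactant at its lowest located minimum, by 0.2 kcal/mol, which counts as about the same. For the second of these, going from B3LYP-D3(BJ)/def2-SVP to B3LYP-D3(BJ)/6-31G(d)//B3LYP-D3(BJ)/def2-SVP, in electronic energy in the gas phase, moves the barrier, counted from the reactant at its lowest located minimum, by 0.5 kcal/mol, which counts as about the same. Then comes a level with another name: going from B3LYP-D3(BJ)/def2-SVP to M06-2X/6-311+G(d,p)//B3LYP-D3(BJ)/def2-SVP, in electronic energy in the gas phase, raises the barrier, counted from the reactant at its lowest located minimum, by 5.2 kcal/mol. Two levels remain. Going from B3LYP-D3(BJ)/def2-SVP to ωB97M-V/def2-TZVP//B3LYP-D3(BJ)/def2-SVP, in electronic energy in the gas phase, raises the barrier, counted from the reactant at its lowest located minimum, by 2.9 kcal/mol. Finally, going from B3LYP-D3(BJ)/def2-SVP to ωB97X-D/6-311+G(d,p)//B3LYP-D3(BJ)/def2-SVP, in electronic energy in the gas phase, moves the barrier, counted from the reactant at its lowest located minimum, by 1.0 kcal/mol, which counts as about the same.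

Now the barriers themselves, in the same order, with the geometry's own level at the head of the line. With the saddle point and the minima on both sides kept as optimised at B3LYP-D3(BJ)/def2-SVP, the barrier in electronic energy above the reactant at its lowest located minimum in the gas phase comes to 37.5 kcal/mol at B3LYP-D3(BJ)/def2-SVP, 37.3 kcal/mol at B3LYP/6-31G(d), 37.0 kcal/mol at B3LYP-D3(BJ)/6-31G(d), 42.7 kcal/mol at M06-2X/6-311+G(d,p), 40.4 kcal/mol at ωB97M-V/def2-TZVP and 38.5 kcal/mol at ωB97X-D/6-311+G(d,p).

What about the product side of the saddle point? Set the starting ring against carbon dioxide and the isocyanate as separate molecules. The count opens with a -45.7 kcal/mol reaction energy in electronic energy between the separate, relaxed molecules of the two sides at B3LYP-D3(BJ)/def2-SVP in the gas phase. The two namesakes bring a -43.7 kcal/mol reaction energy in electronic energy between the separate, relaxed molecules of the two sides at B3LYP/6-31G(d)//B3LYP-D3(BJ)/def2-SVP in the gas phase and a -40.3 kcal/mol reaction energy in electronic energy between the separate, relaxed molecules of the two sides at B3LYP-D3(BJ)/6-31G(d)//B3LYP-D3(BJ)/def2-SVP in the gas phase. Next in line stands a -46.9 kcal/mol reaction energy in electronic energy between the separate, relaxed molecules of the two sides at M06-2X/6-311+G(d,p)//B3LYP-D3(BJ)/def2-SVP in the gas phase. The set closes with a -42.6 kcal/mol reaction energy in electronic energy between the separate, relaxed molecules of the two sides at ωB97M-V/def2-TZVP//B3LYP-D3(BJ)/def2-SVP in the gas phase and a -49.6 kcal/mol reaction energy in electronic energy between the separate, relaxed molecules of the two sides at ωB97X-D/6-311+G(d,p)//B3LYP-D3(BJ)/def2-SVP in the gas phase.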